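In the reactant `C[CH:4](C)[O:8][CH:7](CN)[OH:5]`, C7 carries one hydrogen, an aminomethyl group, the hydroxyl oxygen O5 and the oxygen O8. O8 joins C7 to C4, the central carbon of an isopropyl group, with one hydrogen and two methyl groups. The molecule is a neutral hemiacetal with no ring as drawn.

What is the reaction as drawn? It is `C[CH:4](C)[O:8][CH:7](CN)[OH:5]>>NC[CH:7]=[O:8].C[CH:4](C)[OH:5]`. By its class are meant the steps of two public data sets, computed anew, that share its pattern of bonds formed, broken and changed in order between the same elements.

Which bonds change? One molecule goes in and two come out. The isopropyl carbon C4 changes its oxygen partner: C4-O8 breaks and C4-O5 forms. O5-C7 breaks as well. C7-O8 rises to a double bond. That makes one bond formed and two broken, and the bond between C7 and O8 counts in neither.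

Does any hydrogen change places? O5 bears its hydrogen on both sides of the arrow. C4 and C7 each bear their one hydrogen on both sides too.

Which atoms stand outside the change? The amino nitrogen, the methylene carbon next to C7 and the two methyl carbons carry no label, and none of their bonds change.

What do the reacting atoms form at the saddle point? There C4, O5, C7 and O8 form a ring of four atoms, in that order round the ring.

What is new in the products? Aminoacetaldehyde `NC[CH:7]=[O:8]` has an aldehyde group at C7, and isopropyl alcohol `C[CH:4](C)[OH:5]` has its hydroxyl group at C4.

On geometries from B3LYP-D3(BJ)/def2-SVP throughout: electronic energies in the gas phase, with barriers from the minimum at the reactant end of the path.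

Between B3LYP/def2-SVP and B3LYP-D3(BJ)/def2-SVP this step's barrier moves by -0.9 kcal/mol: from 73.5 kcal/mol to 72.6 kcal/mol. For that change the class's median is -0.7 kcal/mol over 112 steps computed alike; eight of ten lie between -1.5 kcal/mol and -0.1 kcal/mol; this step lies inside that span. Add the class's median to a barrier at B3LYP/def2-SVP: in eight of ten or more of these steps the sum lay within 0.8 kcal/mol of the barrier at B3LYP-D3(BJ)/def2-SVP; on a next step of the class allow for as much. On this step itself 73.5 kcal/mol with the median added gives 72.8 kcal/mol, 0.2 kcal/mol from the 72.6 kcal/mol at B3LYP-D3(BJ)/def2-SVP: within that allowance; taken as it is, the barrier at B3LYP/def2-SVP misses that at B3LYP-D3(BJ)/def2-SVP by 0.9 kcal/mol; this step is one of the 112 steps counted.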